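`C[OH:9].[H]/N=[C:1](/C)[CH2:5]ON`

Start with the ring of four reacting atoms at the saddle point, C1, C5, H9 and O9, in this reaction: `C[OH:9].[H]/N=[C:1](/C)[CH2:5]ON>>NO[CH3:5].[H]/N=[C:1](/C)[O:9]C`. A carbon-hydrogen bond forms, a carbon-oxygen bond forms, a carbon-carbon bond breaks and a hydrogen-oxygen bond breaks: this pattern the step shares with the other members of its class, steps that start from two molecules, all from a public data set, all recomputed at one level. The sorting looks at the changing bonds and at which of them share an atom, at nothing beyond in the molecules; the members hold up to 10 non-hydrogen atoms.

What are the two molecules you begin with? One is methanol, `C[OH:9]`: its oxygen O9 carries a methyl group and the hydrogen H9. The other is an imine, `[H]/N=[C:1](/C)[CH2:5]ON`. Its carbon C1 carries three things: a double bond to a nitrogen that bears one hydrogen, a methyl group, and the methylene carbon C5. And what sits on C5? Two hydrogens and an oxygen, and that oxygen carries an amino group.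

Which bonds change, then? Take the imine first. The single bond between its carbon and the methylene carbon is the one at stake: C1-C5 breaks. In methanol, O9-H9 breaks. Now the new bonds. C1-O9 forms, joining the methanol oxygen to the imine carbon, and C5-H9 forms, joining the methanol hydrogen to the methylene carbon.

What do you have at the end? C5 now bears three hydrogens and the oxygen, a methyl group in methoxyamine, `CON`. C1 now bears O9, a methoxy group, in the imidate `[H]/N=C(/C)OC`.

In this class two molecules meet at the saddle point; level, geometries and harmonic frequencies: B3LYP-D3(BJ)/def2-SVP; ideal gases, 298.15 K, 1 atm each; barriers count from the separated molecules. Three terms lead from the electronic barrier to the free energy of activation: zero-point energy, thermal enthalpy, and minus the temperature times the entropy, each as a change. A correction of +6.2 kcal/mol leads from this step's barrier of 70.2 kcal/mol in electronic energy to 76.4 kcal/mol in free energy. By itself the entropy term is +10.6 kcal/mol: two molecules that moved freely are one unit at the saddle point, and that motion is now vibration. 66 steps counted for the class: a median correction of +7.8 kcal/mol, four in five between +6.5 kcal/mol and +9.8 kcal/mol; this step's correction lies under that range. For a further step of the class: its electronic barrier plus 7.8 kcal/mol, margin 2.0 kcal/mol: enough in at least four of five counted steps. Applied here the rule yields 78.0 kcal/mol, the calculation 76.4 kcal/mol; that leaves 1.6 kcal/mol, which is inside the margin; the margin is the greater distance from the median to an end of the range, so a step past the end nearer the median may still fall inside it. This step's electronic barrier is better taken from ωB97M-V/def2-TZVP, which on the same geometries gives 80.5 kcal/mol.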